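Notes for later. Reactant end of the path: two partners, every bond still as drawn. One is the anion `CC[O-:9]`, with its negative charge on O9, and O9 sits at the end of an ethyl group. The other is the cation `C[S+:2](C)[CH2:6]C1CC1`, with its positive charge on S2. S2 carries two methyl groups and the methylene carbon C6. The cation also holds a ring of three carbons.

Written out, the whole step is `CC[O-:9].C[S+:2](C)[CH2:6]C1CC1>>CC[O:9][CH2:6]C1CC1.C[S:2]C`.

As drawn, from left to right, this step is a bimolecular nucleophilic substitution at an onium salt by an anion.

Reading the two sides against each other, I count one bond that forms and one that breaks. O9-C6 forms. C6-S2 breaks, and S2 goes off in the neutral `CSC`. The other molecule on the right is `CC[O:9][CH2:6]C1CC1`, also neutral, so the two formal charges of the partners are gone. Everything else stays bonded as drawn: the ethyl group, both methyl groups, the ring. C6 is the one atom shared by both changing bonds. That is the atom to watch.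

Conventions for what comes next: the level is B3LYP-D3(BJ)/ma-def2-SVP (with p functions on hydrogen) in a conductor-like polarizable continuum model of acetonitrile, the energies are given in electronic energy and a barrier is counted from the complex of the two partners, unless something else is named; the geometries were optimised in that medium too. Also, charges are IAO charges and bond orders are Wiberg bond orders in the IAO basis.

Now the open questions, taken one at a time along the path. Where does the transition state lie?

The transition state lies at 34% of the stretch of the path in which the bonds change.

With O9, C6 and S2 in view: what are the distances and bond orders of O9-C6 and C6-S2 at that structure?

Once 34% of the stretch of the path in which the bonds change lies behind, the electronic energy at B3LYP-D3(BJ)/ma-def2-SVP (with p functions on hydrogen) in a conductor-like polarizable continuum model of acetonitrile has come to 15.3 kcal/mol above the complex of the two partners; O9-C6 measures 2.31 Å (bond order 0.25), C6-S2 measures 2.24 Å (0.54).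

And how far has the pair of bonds come in bond order at the transition state?

The two forming and breaking bonds have made 33% of their change in bond order at the transition state, on average: by that measure (under 40% early, over 60% late) it is early; where it lies on the way, in per cent of the stretch, is another measure.

How high is the barrier from the complex of the partners?

The calculation puts the climb at a 15.3 kcal/mol barrier at B3LYP-D3(BJ)/ma-def2-SVP (with p functions on hydrogen) in a conductor-like polarizable continuum model of acetonitrile, in electronic energy, above the complex of the two partners. Right beside it stands a 20.5 kcal/mol barrier at ωB97M-V/def2-TZVP//B3LYP-D3(BJ)/ma-def2-SVP (with p functions on hydrogen) in a conductor-like polarizable continuum model of acetonitrile, in electronic energy, above the complex of the two partners.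

The path runs in one stage.

Next stop on the other side of the transition state: look at O9-C6 and C6-S2 again, with C6 still the atom to watch.

Once 96% of the stretch of the path in which the bonds change lies behind, the electronic energy at B3LYP-D3(BJ)/ma-def2-SVP (with p functions on hydrogen) in a conductor-like polarizable continuum model of acetonitrile has come to 17.4 kcal/mol below the complex of the two partners; O9-C6 measures 1.59 Å (bond order 0.85), C6-S2 measures 2.82 Å (0.03).

The path goes on beyond the point at 96% of that stretch: the energy there is still 18.0 kcal/mol above the minimum at the product end of the path. For the whole step, the calculation gives a -35.4 kcal/mol reaction energy at B3LYP-D3(BJ)/ma-def2-SVP (with p functions on hydrogen) in a conductor-like polarizable continuum model of acetonitrile, in electronic energy, between the minima at the two ends of the path.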